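In `O=[c:3]1[o:5][c:9](-c2ccc(Cc3ccccc3)cc2)[n:4][s:8]1>>O=[C:3]=[O:5].c1ccc(Cc2ccc([C:9]#[N+:4][S-:8])cc2)cc1`, the reactant carries one substituent on its five-membered ring: C9 bears a phenyl ring, and a benzyl group stands para to C9 on that phenyl ring. The step drawn here, read from left to right, is a loss of carbon dioxide from a 1,3,4-oxathiazol-2-one to a nitrile sulfide.

C3 is the carbonyl carbon of the ring: it bears the exocyclic oxygen and is bonded to O5 and S8. C9 is bonded to O5 and N4 and carries the aryl group, the only carbon substituent on the ring. N4 and S8 are bonded to each other, and this nitrogen-sulfur link completes the ring between C9 and C3. O5 bridges the two ring carbons from one side, and the nitrogen-sulfur link joins them on the other.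

Two bonds of the ring break, C9-O5 and S8-C3. O5 stays on C3 and S8 stays on N4, so the ring splits into two fragments: one holds C3 and its two oxygens, and the other holds C9, N4, S8 and the aryl group. In the carbon dioxide, C3-O5 is a double bond and C3 bears two doubly bonded oxygens. In `[S-:8][N+:4]#[C:9]c1ccc(Cc2ccccc2)cc1`, C9-N4 is drawn as a triple bond and C9 bears only the aryl group and N4. N4 carries a formal positive charge, and S8, now terminal, carries a formal negative charge. No bond of either phenyl ring or of the methylene link between them changes.

Gas phase, electronic energies, barriers from the reactant at its lowest located minimum; the geometries come from B3LYP-D3(BJ)/def2-SVP. Between B3LYP/def2-SVP and B3LYP-D3(BJ)/def2-SVP this step's barrier moves by -0.2 kcal/mol: from 33.7 kcal/mol to 33.5 kcal/mol. Among the 97 steps of its class computed alike the median move is -0.2 kcal/mol; between -0.4 kcal/mol and -0.1 kcal/mol lie eight of ten: this step lies inside that span. A small median move, -0.2 kcal/mol: on a next step of this class computed alike allow for 0.2 kcal/mol around the barrier at B3LYP/def2-SVP with the median added: so near the sum came to the barrier at B3LYP-D3(BJ)/def2-SVP in eight of ten or more of these steps. Held against this step: the sum, 33.5 kcal/mol, lies 0.0 kcal/mol from the barrier at B3LYP-D3(BJ)/def2-SVP, 33.5 kcal/mol: inside the allowance. On the same geometries the more reliable ωB97M-V/def2-TZVP gives this step a barrier of 41.0 kcal/mol.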